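In `[C@@]([C@@H](NC([C@H](N)CC)=O)CNC(/C=C/C(=O)OC)=O)(OC)([O-:5])[NH+:4]1CCCC1.[O:1]=[c:10]1[nH:8]cccc1>>[OH:5][C@@](OC)([N:4]1CCCC1)[C@H](CNC(=O)/C=C/C(OC)=O)NC(=O)[C@@H](CC)N.[n:8]1cccc[c:10]1[OH:1]`, what is the barrier, and where do the two moving hydrogens sit at the saddle point?

The forecaster pictured the pyridone as a shuttle working at both of its ends. Read the drawing with that thought in mind. In the reactants, N4 bears a positive charge and carries H4, O5 bears a negative charge, and both stand on the same carbon. In the pyridone, N8 carries H8 and O1 stands on C10. Two bonds form, O5-H8 and H4-O1, and two break, N4-H4 and N8-H8.

The forecaster reasoned that separated charges would be poorly supported in the gas phase. It concluded that collapse to the neutral product should be strongly downhill despite the cost of tautomerising the pyridone. The forecaster inferred that this driving force would keep the barrier down. It assumed that the partners would need few shifts of their heavy atoms.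

For the first hydrogen, the forecaster judged O5 to be the strongest base present and N8-H8 to be fairly acidic. It expected H8 to sit mostly on O5 at the transition state, with O5-H8 only slightly longer than a normal hydroxyl bond. For the second hydrogen, the forecaster reasoned that O1 should gain basicity as H8 left. It thought that the ammonium would give up H4 less readily. The forecaster expected N4-H4 to be stretched but short of the midpoint, since the step should be strongly exothermic.

Now to the calculation. The step is a proton relay by way of 2-pyridone that turns a zwitterionic tetrahedral adduct into the neutral one. The neural network potential OrbMol v2 produced the energies and geometries. Gas-phase electronic energy is meant, counted from the minimum on the reactant side; in that minimum the molecules form one complex.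

The energies come first. The step has a reaction energy of 1.2 kcal/mol between the minima at either end, where the products lie together as one complex. At this level and between these minima, the guess of a strongly downhill step did not hold. The computation returns a 6.6 kcal/mol barrier. The blind guess of 3.5 kcal/mol for the barrier lay 3.1 kcal/mol too low. The barrier is counted from a single conformer and arrangement of the partners, and a lower one is not ruled out.

Take H8 next. Its bond to the pyridone shows an N8-H8 separation of 1.05 Å at the path's start. Then comes N8-H8 measuring 1.35 Å at the transition state, with O5-H8 of length 1.15 Å at the transition state beside it. The guess of 1.12 Å for O5-H8 ended up 0.03 Å too short. The hydroxyl group of the product has an O5-H8 separation of 0.99 Å at the product end of the path.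

Bond orders give a second view of the same saddle point. Wiberg bond orders come from GFN2-xTB. Around H8 the optimised structure shows N8-H8 with a bond order of 0.36 in the transition state and O5-H8 with a bond order of 0.51. Around H4 the values are N4-H4 with a bond order of 0.69 and H4-O1 with a bond order of 0.20, and the pyridone ring adds O1-C10 with a bond order of 1.38.

That leaves the lengths around H4. Its contact with the pyridone oxygen shows H4-O1 of length 1.48 Å in the transition structure, and the hydroxypyridine has an H4-O1 distance of 1.01 Å at the path's product end. Its bond to the ring nitrogen of the substrate shows N4-H4 at 1.04 Å in the path's first minimum, and then N4-H4 measuring 1.10 Å at the saddle point. The guess of 1.20 Å for N4-H4 ended up 0.10 Å too long. The potential was built to copy ωB97M-V in def2-TZVPD. The energy of the saddle point was lowered by three tenths of a kcal/mol, to agree with DFT on like steps. The electronic energies hold no zero-point energy, while a hydrogen moves in this step. The drawing leaves out a hydrogen bond from a hydrogen on nitrogen of the substrate to O5, present at the start.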